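How high is the barrier when a rhodium hydride hands its hydrogen to a terminal alkene held on the same metal? Here is the step for your file: `[RhH:1]<-1(<-[CH2:3]=[CH:2]1CC[C@@]1(C(=O)Nc2c([C@@H]1OC)cccc2)CCC=C)(<-[P:4](C(C)C)(C(C)C)C(C)C)(<-[C-]#[O+])<-[C-]#[O+]>>[Rh:1]([C@@H:2]([CH3:3])CC[C@]1(CCC=C)C(=O)Nc2c(cccc2)[C@@H]1OC)(<-[C-]#[O+])(<-[C-]#[O+])<-[P:4](C(C)C)(C(C)C)C(C)C`. As drawn, the step is an insertion of an alkene into a rhodium-hydrogen bond that gives the branched alkyl. As drawn, C3-H1 forms, and Rh1-H1 and Rh1-C3 break. The source of both geometries and energies is OrbMol v2 (a neural network potential). In the starting complex Rh1 carries triisopropylphosphine and two carbon monoxide ligands. The alkene C2-C3 ends a chain that runs through a pair of methylene groups to a quaternary ring carbon. That carbon belongs to a six-membered lactam fused to a benzene ring. It also carries a butenyl chain with a free terminal alkene, and its neighbour in the ring carries a methoxy group. At the start the alkene lies across the line from Rh1 to H1, so its turn is part of the climb.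

Given the drawing, the type of step and a note on the start, and no number, the forecaster pictured a crowded metal hydride with the alkene in the equatorial plane and H1 axial. The alkene had to rotate before H1 could reach C3, the forecaster reasoned, and that turn cost much of its back-bonding from the metal, while the carbon monoxide ligands had already drawn electron density away, leaving the alkene loosely held and the hydride mobile. The barrier therefore seemed moderate, a sum of rotation and migration, with a little extra strain as the secondary alkyl pushed toward the triisopropylphosphine and the remote lactam chain counting only through weak dispersion contacts. For the product the forecaster imagined a roughly square-planar alkyl, short of electrons, perhaps with an agostic contact from a neighbouring hydrogen. A carbon-hydrogen sigma bond and a metal-carbon bond replaced the metal-hydrogen bond and the alkene pi bond, and relief of crowding helped, but the metal lost a site and the secondary alkyl was weak, which pointed to a mildly downhill step. The saddle point looked early to intermediate, as hydride migration from a late metal tends to be, with Rh1-H1 stretched only a little and H1 still far from C3.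

Now the calculation itself. OrbMol v2 imitates ωB97M-V/def2-TZVPD, and a small network trained at that level on like steps corrected the electronic energies. One arrangement of the ligands was computed. Numbers mean gas-phase electronic energy, counted from the first minimum. The step climbs over a barrier that comes to 12.1 kcal/mol. A single initial conformer stands behind the barrier. The forecast of 13.0 kcal/mol for the barrier was 0.9 kcal/mol too high. The step ends 2.9 kcal/mol below its start, and the product form faces an activation barrier of 15.0 kcal/mol for the way back. For the end minus the start the forecast came to -6.0 kcal/mol, 3.1 kcal/mol too low.

The path of the hydrogen comes next. Rh1-H1 runs from 1.56 Å in the reactant form to 1.62 Å at the transition state. The guess of 1.64 Å for Rh1-H1 at the saddle came out 0.02 Å too long. C3-H1 passes from 1.59 Å at the saddle to 1.09 Å in the product form. On C3-H1 at the transition state the forecaster said 1.72 Å, which is 0.13 Å too long. Rh1-C3 is 2.27 Å at the saddle, and Rh1-C2 is 2.17 Å at the saddle. C2-C3 passes from 1.39 Å in the reactant form to 1.42 Å in the transition state and to 1.54 Å in the product form. The angle C2-Rh1-H1 measures 78° at the transition state, and at the saddle point the angle Rh1-H1-C3 comes to 90°. Rh1-P4 is 2.41 Å in the reactant form and 2.33 Å at the transition state. Electronic energies contain no zero-point energy, while a hydrogen moves in this step. Only this one step of the cycle was calculated.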